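`CCOC(=O)[CH2:8][C:6](=O)[CH:1]=[N+:9]=[N-:5]`

Reading the drawing, starting at the reacting atoms. C1 is the diazo carbon: it carries one hydrogen, and the diazo unit runs outward from it through N9 to the terminal N5, with a formal plus charge on N9 and a formal minus charge on N5. Bonded to C1 is C6, the ketone carbon, which has its double-bonded oxygen and no hydrogen. The other neighbour of C6 is C8, a methylene carbon. C8 carries the ester group: a carbonyl carbon, then the ester oxygen, then the ethyl chain. The reactant is an open chain with no ring anywhere, running ethyl ester, methylene, ketone, diazo end: `CCOC(=O)[CH2:8][C:6](=O)[CH:1]=[N+:9]=[N-:5]`.

The whole change is `CCOC(=O)[CH2:8][C:6](=O)[CH:1]=[N+:9]=[N-:5]>>CCOC(=O)[CH2:8][CH:1]=[C:6]=O.[N:9]#[N:5]`. One neutral molecule goes in and two neutral molecules come out. The methylene carbon C8 moves across from the ketone carbon to the diazo carbon, taking the ester group with it: the C8-C6 bond breaks and the new bond C8-C1 forms. In the same step the C1-N9 bond breaks, which releases the two nitrogens. C6-C1 rises to a double bond, and N9-N5 rises to a triple bond.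

Now the fragments and where each group ends up. N9 and N5 leave as dinitrogen, `N#N`. The rest is the ketene `CCOC(=O)[CH2:8][CH:1]=[C:6]=O`. In it, C6 keeps its oxygen and has double bonds to that oxygen and to C1. C1 keeps its one hydrogen and now carries C8. C8 is still a methylene carbon and still carries the ester group, and no bond inside that ester group changes.

56 reactions that we have computed ourselves make up a card of this reaction's class: each, as drawn, a Wolff rearrangement, each with a path that joins its two ends; all of them start from a diazoketone in which a primary carbon shifts (Wolff). Energies are electronic energies at ωB97M-V/def2-TZVP//B3LYP-D3(BJ)/def2-SVP in the gas phase; a barrier counts from the minimum at the reactant end of the path. The card's barriers have a median of 34.0 kcal/mol; eight of ten lie between 33.0 kcal/mol and 36.1 kcal/mol. As an estimate for a member left out, the median of the others has a mean absolute error of 1.0 kcal/mol; for 88% of the members it lies within two kcal/mol. The card's estimate for this reaction, made without it, comes to 34.0 kcal/mol. The barrier from the calculation itself is 37.1 kcal/mol. Among the card's barriers this one lies over the upper end of the span that holds eight of ten. At 3.1 kcal/mol too low, the estimate's miss is larger than the card's mean error of 1.0 kcal/mol. At the saddle point, for C8-C1 eight of ten of the card's reactions have 2.20 Å to 2.24 Å, the card estimates 2.22 Å, and the calculation gives 2.24 Å; for C8-C6 eight of ten of the card's reactions have 1.59 Å to 1.64 Å, the card estimates 1.60 Å, and the calculation gives 1.65 Å; for C1-N9 eight of ten of the card's reactions have 2.11 Å to 2.23 Å, the card estimates 2.19 Å, and the calculation gives 2.21 Å. By how far its bonds have changed, this is a central transition state.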